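`COC[n:9]1[n:8][c:4](C)[o:5][c:1]1=O`

A methoxymethyl group sits on N9, a methyl group sits on C4, and C1 carries a carbonyl oxygen outside the ring in the step drawn as `COC[n:9]1[n:8][c:4](C)[o:5][c:1]1=O>>COC[N-:9][N+:8]#[C:4]C.O=[C:1]=[O:5]`. The step drawn here, read from left to right, is a loss of carbon dioxide from a 1,3,4-oxadiazol-2(3H)-one to a nitrile imine. The reactant, `COC[n:9]1[n:8][c:4](C)[o:5][c:1]1=O`, is built on one five-membered ring. Going round it from N9, the ring atoms are N8, C4, O5 and C1, and C1 is bonded back to N9. Of these five atoms, two are carbon, two are nitrogen and one is oxygen. The two nitrogens are direct neighbours, so N9 is joined to C1 on one side and to N8 on the other. N8 bears no group beyond its two ring neighbours. O5 stands between C4 and C1, so C1 holds two oxygens, the ring oxygen and the carbonyl oxygen, along with one nitrogen. The methylene carbon of the methoxymethyl group is the atom bonded to N9, and the ether oxygen and the methyl end lie beyond it.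

Two bonds break in this step, both of them in the ring: C4-O5 and N9-C1. The ring opens and the molecule comes apart into two fragments. One fragment is carbon dioxide, `O=[C:1]=[O:5]`. C1 keeps its carbonyl oxygen and holds on to O5, and C1-O5 rises to a double bond. The other fragment is the open chain `COC[N-:9][N+:8]#[C:4]C`. In it, C4-N8 rises to a triple bond, and C4 still bears the methyl group. N8 carries a formal positive charge. N9 carries a formal negative charge and the methoxymethyl group. N8 and N9 stay bonded to each other.

The geometries come from B3LYP-D3(BJ)/def2-SVP; the barriers, electronic energies in the gas phase, count from the reactant at its lowest located minimum. The barrier of this step: 52.7 kcal/mol at B3LYP-D3(BJ)/def2-SVP; 50.0 kcal/mol at B3LYP-D3(BJ)/def2-TZVP; the move, -2.7 kcal/mol. Its class, 83 steps computed alike, has a median of -2.7 kcal/mol for that change, with eight of ten from -3.3 kcal/mol to -2.5 kcal/mol: this step lies inside that span. Add the class's median to a barrier at B3LYP-D3(BJ)/def2-SVP: in eight of ten or more of these steps the sum lay within 0.6 kcal/mol of the barrier at B3LYP-D3(BJ)/def2-TZVP; on a next step of the class allow for as much. For this step too the sum came within the allowance: 50.0 kcal/mol, 0.0 kcal/mol from its barrier at B3LYP-D3(BJ)/def2-TZVP; without the median added the miss is 2.7 kcal/mol; this step is itself among the 83 steps counted.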